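`C/[N:5]=[C:4](\C)[C:6](O)=[C:8]=O`

What has to change for this step to happen? N5-C8 forms, and that is the one bond made; no bond is broken outright. The open chain `C/[N:5]=[C:4](\C)[C:6](O)=[C:8]=O` carries N5 doubly bonded to C4, C4 singly bonded to C6, and C6 doubly bonded to C8, which also bears a doubly bonded oxygen. In the product `C[N:5]1[C:8](=O)[C:6](O)=[C:4]1C` the pattern has moved along the chain. C4-N5 drops to a single bond. C6-C4 rises to a double bond. C6-C8 drops to a single bond. At the saddle point the reacting atoms N5, C4, C6 and C8 form a ring of four atoms.

Before any height is quoted, a sceptic asks what kind of height it is and from where it is counted. Here the level is B3LYP-D3(BJ)/def2-SVP in the gas phase and the energies are given in electronic energy, unless something else is named; a barrier is counted from the minimum at the reactant end of the path.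

How high is the climb at the level that found the geometries? The calculation gives a 9.1 kcal/mol barrier in electronic energy above the minimum at the reactant end of the path at B3LYP-D3(BJ)/def2-SVP in the gas phase. And where does the path end? It gives a reaction energy of -4.1 kcal/mol in electronic energy between the minima at the two ends of the path at B3LYP-D3(BJ)/def2-SVP in the gas phase.

How does the number depend on the dispersion term alone? With the term taken away, the calculation gives an 8.9 kcal/mol barrier in electronic energy above the minimum at the reactant end of the path at B3LYP/def2-SVP//B3LYP-D3(BJ)/def2-SVP in the gas phase, beside a reaction energy of -4.5 kcal/mol in electronic energy between the minima at the two ends of the path at B3LYP/def2-SVP//B3LYP-D3(BJ)/def2-SVP in the gas phase. As for the difference, at B3LYP-D3(BJ)/def2-SVP, in electronic energy, the D3(BJ) dispersion term moves the barrier, counted from the minimum at the reactant end of the path, by 0.2 kcal/mol, which counts as about the same.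

What happens when functional and basis set are both exchanged, while saddle point and minima stay as they were optimised? The next functional to ask gives a 12.1 kcal/mol barrier in electronic energy above the minimum at the reactant end of the path at M06-2X/def2-TZVP//B3LYP-D3(BJ)/def2-SVP in the gas phase. Its companion number is a reaction energy of -5.7 kcal/mol in electronic energy between the minima at the two ends of the path at M06-2X/def2-TZVP//B3LYP-D3(BJ)/def2-SVP in the gas phase. Against the starting value, going from B3LYP-D3(BJ)/def2-SVP to M06-2X/def2-TZVP//B3LYP-D3(BJ)/def2-SVP, in electronic energy in the gas phase, raises the barrier, counted from the minimum at the reactant end of the path, by 3.1 kcal/mol.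

One functional remains, with the same basis set as the one just asked. What does it make of the same climb? The calculation gives a 10.7 kcal/mol barrier in electronic energy above the minimum at the reactant end of the path at ωB97M-V/def2-TZVP//B3LYP-D3(BJ)/def2-SVP in the gas phase. For the two ends of the path it gives a reaction energy of -6.4 kcal/mol in electronic energy between the minima at the two ends of the path at ωB97M-V/def2-TZVP//B3LYP-D3(BJ)/def2-SVP in the gas phase. Set against the level of the geometries, going from B3LYP-D3(BJ)/def2-SVP to ωB97M-V/def2-TZVP//B3LYP-D3(BJ)/def2-SVP, in electronic energy in the gas phase, raises the barrier, counted from the minimum at the reactant end of the path, by 1.7 kcal/mol.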